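In `CC(=O)[C:6]#[N+:7][O-:5].CN(C)C(=O)[C:8]#[CH:2]>>CC(=O)[c:6]1[n:7][o:5][c:8](C(=O)N(C)C)[cH:2]1`, the bonds to be made are C6-C2 and O5-C8. As drawn, from left to right, this step is a 1,3-dipolar cycloaddition of a nitrile oxide to an alkyne.

No pair of atoms bonded on the left comes apart on the right. What gives way is bond multiplicity: C6-N7 is drawn triple on the left and double on the right, and C2-C8 is also drawn triple on the left and double on the right. The left-hand partner is acetyl nitrile oxide. Its C6 carries the acetyl group and is joined to N7, which bears a formal positive charge, and N7 is joined to O5, which bears a formal negative charge. The other partner is a terminal alkyne. Its C2 carries a hydrogen and is the carbon that meets C6; its C8 carries the dimethylamide group and is the carbon that meets O5. The product is a neutral isoxazole, a ring of five atoms running C6, N7, O5, C8, C2 and back to C6. On that ring, C2 stands between the two carbons that bear carbonyl groups, and it is the one ring carbon with a hydrogen.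

Each reaction energy is taken between the separate, relaxed molecules of the two sides; both levels are run on one set of geometries, from B3LYP-D3(BJ)/def2-SVP; the comparison is of electronic energies in the gas phase. For this step the calculation gives a reaction energy of -78.4 kcal/mol at B3LYP/def2-SVP and of -84.0 kcal/mol at B3LYP-D3(BJ)/def2-SVP; the shift is -5.6 kcal/mol. Over 231 counted steps of this class, the shift has its median at -7.0 kcal/mol; -8.5 kcal/mol to -5.4 kcal/mol holds eight of ten; this step is among those counted and lies inside that span. Given a further step of the class, the estimate of the reaction energy at B3LYP-D3(BJ)/def2-SVP is the value at B3LYP/def2-SVP less 7.0 kcal/mol, give or take 1.6 kcal/mol (how far that span reaches from its median); the margin tells how well the one level can stand in for the other in this class, not how accurate either is. For this step the rule yields -78.4 kcal/mol less 7.0 kcal/mol, that is -85.4 kcal/mol; the value computed at B3LYP-D3(BJ)/def2-SVP is -84.0 kcal/mol; the two values lie 1.4 kcal/mol apart, inside the margin.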